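How high is the barrier of this step, and how far does that number differ from one level of theory to the next?

The ring in which the bonds change has six atoms at the saddle point of this reaction: `FC(F)(F)[C:9]([CH:2]=[CH2:5])=[CH2:8].CC/[CH:4]=[N:7]/C>>CC[C@@H:4]1[CH2:8][C:9](C(F)(F)F)=[CH:2][CH2:5][N:7]1C`. Walk round it: C4, C8, C9, C2, C5, N7 and back to C4. C9 carries the trifluoromethyl group, C4 the ethyl group and N7 a methyl group. The step drawn here, read from left to right, is a hetero-Diels-Alder reaction of a diene with a heterodienophile. Two bonds form, C8-C4 and C5-N7. C8-C9, C2-C5 and C4-N7 each drop to a single bond, and C9-C2 rises to a double bond. The saddle point in the calculation is exo, with the ethyl group as the reference group.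

The saddle point and the minima on both sides were optimised at B3LYP-D3(BJ)/def2-SVP in the gas phase, and every other level here is a single point on those geometries. So there are three questions to put. How high is the barrier on these structures? What does each other level give? And how far does each one stand from the geometry's own level?

Let us fix the convention: unless something else is named, an energy here is an electronic energy at B3LYP-D3(BJ)/def2-SVP in the gas phase and a barrier is counted from the separated molecules. The starting point is a barrier of 15.4 kcal/mol at B3LYP-D3(BJ)/def2-SVP in the gas phase, in electronic energy, above the separated molecules.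

Now the other levels, one at a time. The first single point keeps the basis set and leaves out the dispersion term, and it comes to a barrier of 24.8 kcal/mol at B3LYP/def2-SVP//B3LYP-D3(BJ)/def2-SVP in the gas phase, in electronic energy, above the separated molecules. With the dispersion term back in place and another basis set, the calculation arrives at a barrier of 15.7 kcal/mol at B3LYP-D3(BJ)/6-31G(d)//B3LYP-D3(BJ)/def2-SVP in the gas phase, in electronic energy, above the separated molecules. Another functional on that same basis set brings a barrier of 18.0 kcal/mol at M06-2X/6-31G(d)//B3LYP-D3(BJ)/def2-SVP in the gas phase, in electronic energy, above the separated molecules. That same method on a further basis set yields a barrier of 20.8 kcal/mol at M06-2X/def2-TZVP//B3LYP-D3(BJ)/def2-SVP in the gas phase, in electronic energy, above the separated molecules. The final level in our list has a barrier of 16.5 kcal/mol at PBE0-D3(BJ)/def2-TZVP//B3LYP-D3(BJ)/def2-SVP in the gas phase, in electronic energy, above the separated molecules.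

What about the far end of the step, the product `CC[C@@H]1CC(C(F)(F)F)=CCN1C`? Its home value is a reaction energy of -36.1 kcal/mol at B3LYP-D3(BJ)/def2-SVP in the gas phase, in electronic energy, between the separate, relaxed molecules of the two sides. In the same order of levels, the next entry is a reaction energy of -26.8 kcal/mol at B3LYP/def2-SVP//B3LYP-D3(BJ)/def2-SVP in the gas phase, in electronic energy, between the separate, relaxed molecules of the two sides. Then comes a reaction energy of -34.6 kcal/mol at B3LYP-D3(BJ)/6-31G(d)//B3LYP-D3(BJ)/def2-SVP in the gas phase, in electronic energy, between the separate, relaxed molecules of the two sides. The level after it has a reaction energy of -40.5 kcal/mol at M06-2X/6-31G(d)//B3LYP-D3(BJ)/def2-SVP in the gas phase, in electronic energy, between the separate, relaxed molecules of the two sides. Next stands a reaction energy of -34.8 kcal/mol at M06-2X/def2-TZVP//B3LYP-D3(BJ)/def2-SVP in the gas phase, in electronic energy, between the separate, relaxed molecules of the two sides. The list closes with a reaction energy of -39.0 kcal/mol at PBE0-D3(BJ)/def2-TZVP//B3LYP-D3(BJ)/def2-SVP in the gas phase, in electronic energy, between the separate, relaxed molecules of the two sides.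

Now set the barriers against the geometry's own level, keeping that order. For the dispersion term, at B3LYP-D3(BJ)/def2-SVP, in electronic energy, the D3(BJ) dispersion term lowers the barrier, counted from the separated molecules, by 9.4 kcal/mol. Turning to the next basis set, with B3LYP-D3(BJ)/def2-SVP as the reference, B3LYP-D3(BJ)/6-31G(d)//B3LYP-D3(BJ)/def2-SVP moves the barrier, counted from the separated molecules, by no more than 0.3 kcal/mol, in electronic energy in the gas phase: the two values count as about the same. The next pair of names is this: with B3LYP-D3(BJ)/def2-SVP as the reference, M06-2X/6-31G(d)//B3LYP-D3(BJ)/def2-SVP gives a barrier, counted from the separated molecules, that is 2.6 kcal/mol higher, in electronic energy in the gas phase. On the further basis set, with B3LYP-D3(BJ)/def2-SVP as the reference, M06-2X/def2-TZVP//B3LYP-D3(BJ)/def2-SVP gives a barrier, counted from the separated molecules, that is 5.4 kcal/mol higher, in electronic energy in the gas phase. And for the final level, with B3LYP-D3(BJ)/def2-SVP as the reference, PBE0-D3(BJ)/def2-TZVP//B3LYP-D3(BJ)/def2-SVP gives a barrier, counted from the separated molecules, that is 1.1 kcal/mol higher, in electronic energy in the gas phase.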